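The bonds to be made can be read off the drawing `C=C[C:9](C(=O)OC)=[N+:1]=[N-:2].c1coc(C[C:3]#[CH:4])n1>>C=C[C@@:9]1(C(=O)OC)[N:1]=[N:2][CH:4]=[C:3]1Cc1ncco1`: C9-C3 forms and N2-C4 forms. No bond breaks outright. C9-N1 drops to a single bond, and C3-C4 drops to a double bond. C9, the diazo carbon, carries the ester group and the vinyl group, and it keeps both. C3 carries the methylene group that leads to the oxazole ring, and C4 is the terminal alkyne carbon with its hydrogen. C9, N1, N2, C4 and C3 end up as a five-membered ring that holds a nitrogen-nitrogen double bond and a carbon-carbon double bond.

The step drawn here, read from left to right, is a 1,3-dipolar cycloaddition of a diazo compound to an alkyne.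

What I want from a computed result is a barrier, and that number comes with a level attached. The saddle point and the minima on both sides were optimised at B3LYP-D3(BJ)/def2-SVP in the gas phase. At that saddle point the reacting atoms form a ring of five atoms, and it is s-trans: the carbonyl group on C9 has its oxygen on the side of its bond to C9 away from C9-N1. Two other levels come in as single points on those geometries, B3LYP/6-31G(d) and M06-2X/6-311+G(d,p). How high is the saddle point at the geometry's own level? How far does the figure move at each of the other two? And what happens to the reaction energy?

For the energies, unless the sentence names something else, read every energy as electronic energy at B3LYP-D3(BJ)/def2-SVP in the gas phase and every barrier as measured from the separated molecules. Start with the single points, and with the shift each one brings. Going from B3LYP-D3(BJ)/def2-SVP to B3LYP/6-31G(d)//B3LYP-D3(BJ)/def2-SVP, in electronic energy in the gas phase, raises the barrier, counted from the separated molecules, by 9.9 kcal/mol. For the remaining level, going from B3LYP-D3(BJ)/def2-SVP to M06-2X/6-311+G(d,p)//B3LYP-D3(BJ)/def2-SVP, in electronic energy in the gas phase, raises the barrier, counted from the separated molecules, by 5.4 kcal/mol. A paper quotes the barrier itself, and for this saddle point the barrier in electronic energy above the separated molecules in the gas phase, always with the saddle point and the minima on both sides as optimised at B3LYP-D3(BJ)/def2-SVP, comes to 13.1 kcal/mol at B3LYP-D3(BJ)/def2-SVP, 23.0 kcal/mol at B3LYP/6-31G(d) and 18.5 kcal/mol at M06-2X/6-311+G(d,p).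

Now the two ends of the step: `C=CC(=[N+]=[N-])C(=O)OC` and `C#CCc1ncco1` on the left, `C=C[C@@]1(C(=O)OC)N=NC=C1Cc1ncco1` on the right. The calculation gives a reaction energy that comes to -41.7 kcal/mol in electronic energy between the separate, relaxed molecules of the two sides at B3LYP-D3(BJ)/def2-SVP in the gas phase. The first single point brings a reaction energy that comes to -36.2 kcal/mol in electronic energy between the separate, relaxed molecules of the two sides at B3LYP/6-31G(d)//B3LYP-D3(BJ)/def2-SVP in the gas phase. The second brings a reaction energy that comes to -41.7 kcal/mol in electronic energy between the separate, relaxed molecules of the two sides at M06-2X/6-311+G(d,p)//B3LYP-D3(BJ)/def2-SVP in the gas phase.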